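Of the bonds that change in this step, which one moves first? The step is drawn as `C[C:8]#[CH:4].c1coc(O[BH:3]Oc2ccco2)c1>>C[C:8](=[CH2:4])[B:3](Oc1ccco1)Oc1ccco1`. The step drawn here, read from left to right, is a hydroboration of an alkyne by a free monomeric borane, boron and hydrogen adding to one side over four centres. Partner A is `[CH:4]#[C:8]C`, which bears C4 and C8, and partner B is `[BH:3](Oc1ccco1)Oc1ccco1`, which bears B3 and H3.

The methyl group stands on C8, and C4 carries one hydrogen. In partner B, B3 carries H3 and two oxygen atoms. Each of these oxygen atoms is joined to a furan ring of five atoms. Reading the two sides of the drawing against each other, two bonds form, C8-B3 and C4-H3, and one breaks, B3-H3. The carbon-carbon link C8-C4, drawn triple in partner A, is drawn double in the product, where C4 ends as a methylene end. Three questions are open. How far has each bond come at the transition state? Which partner gives electrons? What does it cost to bend each partner into shape?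

The path opens with B3-H3 at 1.20 Å at the reactant end of the path. The optimised transition state has lengths of 1.74 Å for C8-B3 and 1.68 Å for C4-H3 and 1.26 Å for B3-H3 at the transition state. The path ends with C8-B3 at 1.57 Å at the product end of the path and C4-H3 at 1.09 Å. To turn these distances into progress, bond orders are needed: charges are IAO charges and bond orders are Wiberg bond orders in the IAO basis, at B3LYP-D3(BJ)/def2-SVP. On that measure, C8-B3 has covered 59% of the way to its product bond order at the transition state, while C4-H3 has covered 20% of the way to its product bond order. B3-H3 has covered 29% of the way to its product bond order, and the three forming and breaking bonds have made 36% of their change in bond order on average. This is an early transition state, and the path has a single stage. The opening question now has its answer: along the path C4-H3 lags behind C8-B3, and along the path C8-B3 changes before B3-H3.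

Which way does the charge run? In the calculation, partner A has given up 0.25 e of charge at the transition state, and partner B has taken up 0.25 e of charge at the transition state. The atom that receives H3 shows C4 with a charge of -0.25 e at the reactant end of the path and C4 with a charge of -0.07 e at the transition state. The boron atom shows B3 with a charge of 0.40 e at the reactant end of the path and B3 with a charge of 0.32 e at the transition state. For the frontier orbitals, the gap from the HOMO of partner B to the LUMO of partner A at B3LYP-D3(BJ)/def2-SVP, 7.4 eV, is larger than the gap from the HOMO of partner A to the LUMO of partner B at B3LYP-D3(BJ)/def2-SVP, 7.0 eV.

The remaining questions concern energy, and the level is ωB97M-V/def2-TZVP//B3LYP-D3(BJ)/def2-SVP in the gas phase, the energies are given in electronic energy and a barrier is counted from the complex of the two partners, unless something else is named. Bending the partners into their transition-state shapes has its price: the electronic distortion energy of partner B at B3LYP-D3(BJ)/def2-SVP in the gas phase, 33.1 kcal/mol, is larger than that of partner A, 9.2 kcal/mol. Opposite this cost stands an electronic interaction energy of -21.7 kcal/mol between the two distorted partners at the transition state at B3LYP-D3(BJ)/def2-SVP in the gas phase.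

How high is the barrier? The calculation gives a barrier that comes to 27.3 kcal/mol in electronic energy above the complex of the two partners at ωB97M-V/def2-TZVP//B3LYP-D3(BJ)/def2-SVP in the gas phase. Where does the step end? The computed profile closes with a -40.9 kcal/mol reaction energy in electronic energy between the minima at the two ends of the path at ωB97M-V/def2-TZVP//B3LYP-D3(BJ)/def2-SVP in the gas phase.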